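Bonds to make and break, read off `C[C:7]#[N+:8][N-:3]c1ccccc1.C[C:4]#[C:6]CO>>C[c:7]1[n:8][n:3](-c2ccccc2)[c:4](C)[c:6]1CO`: C7-C6 and N3-C4 are the two that form, while C7-N8 and C6-C4, both triple as drawn, end up as ring bonds, and no pair of atoms comes apart. The step drawn here, read from left to right, is a 1,3-dipolar cycloaddition of a nitrile imine to an alkyne.

The nitrile imine is `C[C:7]#[N+:8][N-:3]c1ccccc1`, built on a chain of C7, N8 and N3. C7 carries a methyl group and is triple-bonded to N8. N8 bears the formal plus charge and N3 the formal minus charge, so the charges sit on neighbouring nitrogens and the molecule as a whole is neutral. N3 also carries a phenyl ring, its one substituent. The two ends of the chain that take part in new bonds are therefore C7 and N3, with N8 between them.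

The alkyne is `C[C:4]#[C:6]CO`, a four-carbon chain with a hydroxyl group at one end. C4 and C6 are the triple-bonded carbons. C4 carries a methyl group and C6 a hydroxymethyl group, so both alkyne carbons are substituted and neither bears a hydrogen. The two ends of the alkyne differ, and the pairing as drawn is specific: C7 bonds to the carbon with the hydroxymethyl group, and N3 bonds to the carbon with the methyl group.

The phenyl ring, both methyl groups and the hydroxymethyl group keep all their own bonds as drawn. Every atom of the two reactants ends up in the one product, and nothing is expelled.

What is new in the product is a five-membered ring of C7, N8, N3, C4 and C6, closed through C7-C6 and N3-C4. The formal charges of the nitrile imine are gone. N8 is the one ring atom that bears no substituent.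

In this class two molecules meet at the saddle point; level, geometries and harmonic frequencies: B3LYP-D3(BJ)/def2-SVP; ideal gases, 298.15 K, 1 atm each; barriers count from the separated molecules. The Gibbs free energy of activation is the electronic barrier plus the changes in zero-point energy and thermal enthalpy, plus the entropy term, which is minus the temperature times the change in entropy. In electronic energy 3.8 kcal/mol, in free energy 18.8 kcal/mol: this reaction's correction comes to +15.0 kcal/mol. Two molecules become one unit at the saddle point, so free motion turns into vibration: the entropy term alone comes to +14.7 kcal/mol. Over 108 counted reactions of the class: a median of +12.3 kcal/mol, +11.3 kcal/mol to +13.9 kcal/mol for four in five; here it lies over that range. Adding 12.3 kcal/mol to the electronic barrier of each of these reactions gave the one in free energy to within 1.6 kcal/mol in at least four cases in five: the margin to keep. 3.8 kcal/mol plus 12.3 kcal/mol makes 16.1 kcal/mol; computed: 18.8 kcal/mol; the gap, 2.7 kcal/mol, lies outside the margin.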